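Question: the allyl vinyl ether `C=COCC(=C)C(C)(C)C` rearranges to `C=C(CCC=O)C(C)(C)C` through a ring of six reacting atoms that can take a chair or a boat shape; how do the two paths compare in geometry and in barrier?

Both paths begin at one and the same molecule and end at one and the same aldehyde. With labels the change reads `CC(C)(C)[C:3]([CH2:4][O:9][CH:8]=[CH2:6])=[CH2:1]>>CC(C)(C)[C:3](=[CH2:4])[CH2:1][CH2:6][CH:8]=[O:9]`. The reactant carries a vinyl group, C8 and C6, on the oxygen O9. O9 is tied through the methylene C4 to C3, and C3 bears the tert-butyl group and the terminal methylene C1. In both paths one bond forms and one bond breaks. C6-C1 forms between the two terminal methylene carbons. O9-C4 breaks. Around these two events the remaining four bonds of the ring shift as drawn: C8-O9 rises to a double bond, C4-C3 rises to a double bond, C6-C8 drops to a single bond, and C3-C1 drops to a single bond. The tert-butyl group stays on C3 throughout and takes no part in the bond changes. The list of bonds therefore tells nothing about the fork. The paths go by the names of their transition states, chair and boat, each a ring of six atoms made of C1, C3, C4, O9, C8 and C6.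

Three things are open. How long are the forming and the breaking bond at each saddle point? Which of the two has come further? How high is each barrier from the common reactant?

Take the chair path to its saddle point. The optimised structure has 2.35 Å for C6-C1 and 1.94 Å for O9-C4 at the chair transition state. To speak of progress a convention is needed: bond orders are Wiberg bond orders in the IAO basis and charges are IAO charges, at B3LYP-D3(BJ)/def2-SVP. By that measure, at the chair transition state, C6-C1 is less advanced than O9-C4.

Now the boat path. Its saddle point shows 2.43 Å for C6-C1 and 1.99 Å for O9-C4 at the boat transition state. As for the two bonds there, at the boat transition state, C6-C1 is less advanced than O9-C4. Where along the way from reactant to product do these saddle points lie? In the calculation the transition state is central in both paths.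

The energies come next, and their convention is this: the level is ωB97M-V/def2-TZVP//B3LYP-D3(BJ)/def2-SVP in the gas phase and the energies are given in electronic energy, unless something else is named; a barrier is counted from the reactant at its lowest located minimum. The end points are shared, and the computed result is that the reaction energy in electronic energy between the separate, relaxed molecules of the two sides at ωB97M-V/def2-TZVP//B3LYP-D3(BJ)/def2-SVP in the gas phase on the boat path, -17.2 kcal/mol, and that on the chair path, -17.2 kcal/mol, are about the same. For the barriers, from the boat path to the chair path the barrier in electronic energy above the reactant at its lowest located minimum at ωB97M-V/def2-TZVP//B3LYP-D3(BJ)/def2-SVP in the gas phase goes down by 5.2 kcal/mol, from 38.4 kcal/mol to 33.2 kcal/mol. On that basis the chair path is favoured over the boat path, of the paths computed. The geometries were optimised with a different functional and basis, and there too a comparison is at hand: the barrier in electronic energy above the reactant at its lowest located minimum at B3LYP-D3(BJ)/def2-SVP in the gas phase on the boat path, 32.2 kcal/mol, is higher than that on the chair path, 28.3 kcal/mol.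

What sets the two transition states apart? Start with the charges on the ring atoms. According to the calculation, the two paths are about the same in the charge on O9, the charge on C4 and the charge on C1, all at the transition state. The remaining terminal carbon is C6, which carries a charge of -0.32 e on C6 at the chair transition state and a charge of -0.34 e on C6 at the boat transition state. Next the breaking bond, side by side: O9-C4 at the boat transition state, 1.99 Å, is longer than that bond at the chair transition state, 1.94 Å. Then the forming bond: C6-C1 at the chair transition state, 2.35 Å, is shorter than that bond at the boat transition state, 2.43 Å. Does the C6-C1 distance at the transition state go along with the barrier in this pair?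

In this pair the lower barrier in electronic energy above the reactant at its lowest located minimum at ωB97M-V/def2-TZVP//B3LYP-D3(BJ)/def2-SVP in the gas phase goes with the shorter C6-C1 distance at the transition state.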